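`C/[N+:5]([CH2-:2])=[CH:6]\c1ccc(F)cc1.Cl[C:9]#[CH:1]>>C[N:5]1[CH2:2][CH:1]=[C:9](Cl)[C@H:6]1c1ccc(F)cc1`

`C/[N+:5]([CH2-:2])=[CH:6]\c1ccc(F)cc1.CS[C:9]#[CH:1]>>CS[C:9]1=[CH:1][CH2:2][N:5](C)[C@@H:6]1c1ccc(F)cc1`

One class holds both reactions shown: taken from left to right as drawn, either one is a 1,3-dipolar cycloaddition of an azomethine ylide to an alkyne.

The chloro member and the methylthio member differ in one group, the substituent on C9: a chlorine atom in the chloro member, a methylthio group bound through sulfur in the methylthio member. On the left-hand side of each reaction stand two molecules. One is the same in both reactions: the azomethine ylide, a chain of C2, N5 and C6 with a methyl group on N5, a para-fluorophenyl group on C6, a negative formal charge on C2, a positive formal charge on N5 and a double bond between N5 and C6. The other is the alkyne, in which C9 is triply bonded to C1. On the right-hand side stands one uncharged molecule, with a five-membered ring of N5, C2, C1, C9 and C6. Two bonds form, C6-C9 and C2-C1, and none breaks. C6-N5 drops to a single bond. C9-C1, a triple bond on the left-hand side, is a double bond on the right-hand side. The changed group sits directly on an atom whose bonds change: on the left-hand side on the alkyne carbon C9, and on the right-hand side on the ring atom C9, which holds the double bond to C1 and the new bond to C6.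

The four reaction energies are electronic energies, computed at B3LYP-D3(BJ)/def2-SVP; either member's reaction energy is a difference between the separate, relaxed molecules of the two sides: right-hand side less left-hand side; in the solvent model no structure is relaxed again: reactants and products stand as optimised in the gas phase; lower means further towards the negative; at 1.0 kcal/mol or less apart, two reaction energies are too close to call.

For the reaction energy in the gas phase the calculation returns -92.5 kcal/mol for the chloro member and -85.7 kcal/mol for the methylthio member: a difference of 6.8 kcal/mol, and the chloro member lies lower.

In a conductor-like polarizable continuum model of acetonitrile the chloro member shows a reaction energy of -89.4 kcal/mol, the methylthio member one of -82.2 kcal/mol; the difference comes to 7.2 kcal/mol, and the lower value belongs to the chloro member.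

Subtracting the chloro member's reaction energy from the methylthio member's gives the energy of a formal exchange: the methylthio member's reaction forwards, the chloro member's backwards.

The chloro member's reaction energy shifts by +3.1 kcal/mol between the gas phase and the conductor-like model of acetonitrile; the methylthio member's shifts by +3.5 kcal/mol; the difference was +6.8 kcal/mol and becomes +7.2 kcal/mol: a change of 0.4 kcal/mol.

For this class the count runs over 545 pairs, which draw on 374 reactions: the median sizes are 4.2 kcal/mol for the shift of a reaction energy and 0.8 kcal/mol for the change of a difference; in eight pairs out of ten the change stays at 1.5 kcal/mol or less; 468 pairs can be ranked in the gas phase, and in the conductor-like model of acetonitrile the ranking is unchanged in 444, reversed in none and lost, as too close, in 24; that count includes this pair.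

For one more pair from the class, no correction is applied: the difference in the gas phase is taken over in the conductor-like model of acetonitrile, and eight times out of ten that misses by 1.5 kcal/mol or less; of the 468 ranked pairs the ranking survives in 444; for a single reaction energy the median shift is 4.2 kcal/mol, two times the difference's 0.8 kcal/mol or more; what is measured is the change of medium, not the error of the continuum model.

Held against that rule, this pair's difference changes by 0.4 kcal/mol, within the rule's 1.5 kcal/mol; the ranking is the same both times: the chloro member lies lower in the gas phase and in the conductor-like model of acetonitrile.

How often such an estimate holds was counted on some computed cases of the class; for further cases it may hold less often.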